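Notes to self on this one, reacting carbons and what they carry, straight from the drawing: `C/[CH:2]=[CH:8]/[CH:3]=[CH:4]/C#N.N#C[C:1]#[CH:7]>>C[C@H:2]1[CH:8]=[CH:3][C@@H:4](C#N)[CH:7]=[C:1]1C#N`. A methyl group sits on C2 and a cyano group on C4, the two ends of the diene `C/[CH:2]=[CH:8]/[CH:3]=[CH:4]/C#N`, and each of those ends also holds one hydrogen. In the alkyne `N#C[C:1]#[CH:7]`, C1 carries a cyano group and C7 a hydrogen. As drawn, from left to right, this step is a Diels-Alder reaction with an alkyne as the dienophile.

Now the bonds. The diene has its double bonds at C2-C8 and C3-C4, both drawn trans, with the single bond C8-C3 between them. The alkyne has its triple bond at C1-C7. The product side holds one molecule, `C[C@H:2]1[CH:8]=[CH:3][C@@H:4](C#N)[CH:7]=[C:1]1C#N`, a six-membered carbon ring. Two bonds form, C2-C1 and C4-C7, and no bond breaks. C2-C1 joins the methyl-bearing carbon to the cyano-bearing alkyne carbon. C4-C7 joins the cyano-bearing diene end to the alkyne carbon with the hydrogen. C2-C8 drops to a single bond, and so does C3-C4. C8-C3 rises to a double bond. C1-C7, triple in the alkyne, is a double bond in the product. C2 and C4 are the two stereocentres drawn in the product.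

The level is B3LYP-D3(BJ)/def2-SVP in the gas phase, for geometries and harmonic frequencies too; the class is one in which two molecules become one; each reaction energy is the difference between the separate, relaxed molecules of the two sides: what the product side has, less what the reactant side has. The electronic reaction energy of this step, -56.6 kcal/mol, becomes -51.4 kcal/mol with zero-point energy: the correction amounts to +5.2 kcal/mol. The correction is a change in zero-point energy, the energy that every vibration keeps even at absolute zero: one molecule made from two has more vibrations than the two had together. Leaving the class aside and counting all 22,029 computed steps in which two molecules become one, none larger than 28 non-hydrogen atoms, the corrections centre on a median of +4.5 kcal/mol, with four in five between +3.4 kcal/mol and +5.6 kcal/mol; for a similar step of a class not counted here: add 4.5 kcal/mol to its electronic reaction energy; margin 1.1 kcal/mol. That count is mostly of cycloadditions, though, and a whole class of any kind can lie outside its margin. Within the class, over 121 counted steps, the correction has its median at +4.5 kcal/mol; +3.7 kcal/mol to +5.2 kcal/mol holds four of five; this step's own correction lies at the upper end of that range. To estimate the reaction energy with zero-point energy of a further step of this class, add 4.5 kcal/mol to its electronic reaction energy and allow 0.8 kcal/mol, as far as that range reaches from the median; the two margins come from how far the corrections scatter; the error of the level itself is in neither. Worked on this step, the rule by the count of molecules gives -52.1 kcal/mol; computed: -51.4 kcal/mol; 0.7 kcal/mol apart, inside the count's margin of 1.1 kcal/mol. With the class's median instead, -56.6 kcal/mol plus 4.5 kcal/mol makes -52.1 kcal/mol, 0.7 kcal/mol away from the computed -51.4 kcal/mol, inside the class's margin of 0.8 kcal/mol; on this step neither rule is the closer.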